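What happens, bond by bond, in the step `[CH:4]#[CH:1].FC(F)(F)c1ccc([S:9][OH:8])cc1>>FC(F)(F)c1ccc([S@@:9]([CH:1]=[CH2:4])=[O:8])cc1`?

Start with the bonds that have to be made and broken. C4-H8 forms, C1-S9 forms, and O8-H8 breaks. The step drawn here, read from left to right, is a syn addition of a sulfenic acid to an alkyne over five centres, giving the vinyl sulfoxide. Partner A is `[CH:4]#[CH:1]`, which bears C1 and C4, and partner B is `[OH:8][S:9]c1ccc(C(F)(F)F)cc1`, which bears H8, O8 and S9.

Look at what the drawing shows around these atoms. In partner A, C1 and C4 are joined by a triple bond, and each carries one hydrogen of its own. In partner B, S9 holds O8 and a benzene ring, the ring has a trifluoromethyl group para to S9, and O8 holds H8. On the product side, S9 holds C1 and keeps O8 and the ring, the S9-O8 bond has gone from single to double, C1 and C4 are drawn with a double bond between them, and H8 has moved to C4.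

That leaves several open questions. Do these bonds change in one go or in separate stages? How long are they at the saddle point, and how far has each come? Which partner gives electrons? What does bending each partner cost, how high is the barrier, and where does the step end?

Take the path now. Along the path the bonds change in one stage. At its saddle point, the optimised structure has 1.44 Å for C4-H8 and 2.37 Å for C1-S9 and 1.17 Å for O8-H8 at the transition state. For scale, the minima on either side show O8-H8 at 0.98 Å at the reactant end of the path, C4-H8 at 1.10 Å at the product end of the path and C1-S9 at 1.82 Å.

To say how far each bond has come, we need a yardstick: by bond order is meant the Wiberg bond order in the IAO basis, by charge the IAO charge, at B3LYP-D3(BJ)/def2-SVP. By that yardstick, C4-H8 has made 38% of its change in bond order at the transition state; C1-S9 has made 44% of its change in bond order; O8-H8 has made 39% of its change in bond order. At the transition state, O8-H8 and C4-H8 are about equally far along. On average the three forming and breaking bonds stand at 40% of their change in bond order at the transition state, and the structure has a synchronicity of 0.96 at the transition state. The triple bond of partner A appears here as C4-C1 with a bond order of 2.42 at the transition state. The transition state is central.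

Which partner gives electrons? Partner B has given up 0.14 e of charge at the transition state, and partner A has taken up 0.14 e of charge at the transition state. On the atoms, S9 carries 0.42 e on S9 at the reactant end of the path and then 0.67 e on S9 at the transition state. Its counterpart C4 carries -0.20 e on C4 at the reactant end of the path and then -0.32 e on C4 at the transition state.

Now the energies. Read every energy as electronic energy at ωB97M-V/def2-TZVP on geometries from B3LYP-D3(BJ)/def2-SVP in the gas phase unless the sentence names something else, and every barrier as measured from the separated molecules. What does it cost to bend each partner into shape? The electronic distortion energy of partner A at B3LYP-D3(BJ)/def2-SVP in the gas phase, 17.1 kcal/mol, is smaller than that of partner B, 19.7 kcal/mol. Against those costs stands an electronic interaction energy of -28.2 kcal/mol between the two distorted partners at the transition state at B3LYP-D3(BJ)/def2-SVP in the gas phase.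

How high does the barrier come out? The calculation gives a 13.9 kcal/mol barrier at ωB97M-V/def2-TZVP//B3LYP-D3(BJ)/def2-SVP in the gas phase, in electronic energy, above the separated molecules. And where does the step end? The computed step ends with a -29.7 kcal/mol reaction energy at ωB97M-V/def2-TZVP//B3LYP-D3(BJ)/def2-SVP in the gas phase, in electronic energy, between the separate, relaxed molecules of the two sides.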